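How far along its path does the saddle point of this step lie, and how does that stand among steps of its kind?

Start with the groups at the reacting atoms, and read them off the reaction as drawn: `C1COC(C/[C:9](=[O+:2]/[O-:5])[CH2:3]C2OCCO2)O1>>C1COC(C/[C:9]([O:2][OH:5])=[CH:3]\C2OCCO2)O1`. On the left of the arrow, the carbon C9 is doubly bonded to O2, and O2 is singly bonded to the end oxygen O5. O2 carries a formal positive charge and O5 a formal negative charge. Besides O2, C9 bears two like arms, each a methylene group that carries a dioxolane ring through the ring carbon between its two oxygens. Each of these rings has five members, two oxygens and three carbons. C3 is the methylene carbon of one arm: it bears H3, a second hydrogen, a dioxolane ring and C9. The other arm holds no labelled atom. On the right of the arrow stands a neutral molecule with a hydroperoxide group on C9: O2 links C9 to O5, and O5 carries the former H3. C3 now bears one hydrogen and its dioxolane ring, and it is doubly bonded to C9.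

The step drawn here, read from left to right, is a 1,4-shift of a hydrogen from the syn alkyl group of a carbonyl oxide to its end oxygen.

Now walk through the change atom by atom. The hydrogen H3 starts on C3 and ends on O5, and C9 and O2 stand between those two atoms. The H3-O5 bond forms. The H3-C3 bond breaks in the same step. The C9-O2 bond drops to a single bond, and the C3-C9 bond rises to a double bond. O2 and O5 stay joined throughout, and the formal charges on them are gone on the right of the arrow. C3 keeps its second hydrogen and its dioxolane ring. C9 keeps the other arm as it was, methylene group and ring alike. Both dioxolane rings come through the step as drawn.

A bond's progress is the share made of its change in Wiberg bond order from end to end of the path; the energies, electronic, in the gas phase, at B3LYP-D3(BJ)/def2-SVP, count from the minimum at the reactant end of the path. This step's barrier is 14.4 kcal/mol and its reaction energy -15.4 kcal/mol. The saddle point in numbers: H3-O5 1.36 Å (bond order 0.37) and H3-C3 1.34 Å (bond order 0.50). There the two forming and breaking bonds have come 43% of their way on the mean; in its class, 54 steps computed alike, the median is 44% and eight of ten lie between 42% and 48%: this step lies at the lower edge of that span, within a point of its end. Halved at the median of their reaction energies, -17.3 kcal/mol, these steps show a median of 43% at the saddle points of the more downhill half and of 46% in the other half: 3 points apart, the more downhill half the less far along, but step by step the tie is weak (a correlation of +0.27 between reaction energy and progress; under +0.50): in this class the two halves do not part clearly; this step is of the less downhill half. The 167 classes computed alike, cut in three by their median reaction energies: in the most downhill third (-107.9 kcal/mol to -35.0 kcal/mol) the classes' saddle points lie at a median of 26%, in the middle third at 39%, in the third at the uphill end (-7.8 kcal/mol to +38.4 kcal/mol) at 51%; this step's class, at -17.3 kcal/mol, is of the middle third; for related steps textbooks know this direction, the more downhill the earlier the saddle point, as the Hammond postulate. Eight of ten or more of the steps of this step's class keep within 4 points of its median; allow for as much on a next step of the class.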